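You start with the bonds that have to be made and broken, and here is the step as drawn: `Cl[C:7]#[N+:2][O-:8].CC[C:4](C(C)(C)C)=[S:6]>>CC[C@:4]1(C(C)(C)C)[O:8][N:2]=[C:7](Cl)[S:6]1`. As drawn, from left to right, this step is a 1,3-dipolar cycloaddition of a nitrile oxide to a thiocarbonyl group. Which bonds are new on the product side? Two of them: C7-S6 and O8-C4. And what is gone? No atom leaves its partner, but C7-N2 changes from a triple bond to a double bond, and S6-C4 drops to a single bond. What are the two molecules on the left? One is a nitrile oxide with a chlorine atom on C7; its chain runs from C7 through N2 to O8, with a positive formal charge on N2 and a negative formal charge on O8. The other is an open-chain thiocarbonyl compound: S6 is double-bonded to C4, and C4 carries an ethyl group and a tert-butyl group. What do you find on the right? One molecule with no formal charges, built around a five-membered ring of C4, O8, N2, C7 and S6. C4 now has four different partners, and the drawing gives it one defined configuration. All energies are electronic energies in the gas phase; a reaction energy is the difference between the separate, relaxed molecules of the two sides; the geometries come from B3LYP-D3(BJ)/def2-SVP and stay the same at both levels. This step's reaction energy reads -53.9 kcal/mol at M06-2X/def2-TZVP and -57.9 kcal/mol at ωB97M-V/def2-TZVP; that is a shift of -4.0 kcal/mol. For this class (71 counted steps), the median shift is -3.2 kcal/mol and eight of ten fall between -4.5 kcal/mol and -2.2 kcal/mol; among those counted, this step lies inside that span. For a further step of this class, its reaction energy at M06-2X/def2-TZVP less 3.2 kcal/mol stands for the one at ωB97M-V/def2-TZVP; the margin is 1.3 kcal/mol, that span's farthest reach from its median; it is the shift's spread that the margin measures: how near either level comes to the true value is another matter. Applied to this step, the rule turns -53.9 kcal/mol into -57.1 kcal/mol (less 3.2 kcal/mol); the calculation at ωB97M-V/def2-TZVP has -57.9 kcal/mol; 0.8 kcal/mol apart, inside the margin.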